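Let us start with what stands on the reacting atoms in `C[N:9](C)[C:6]1(C)[O:8][CH:3]1O`. C6 and C3 share a three-membered ring with O8. C6 carries a methyl group and the dimethylamino nitrogen N9, and C3 carries a hydrogen and a hydroxyl group. In the product `C[N:9](C)[CH:3](O)[C:6](C)=[O:8]` the nitrogen sits on C3, next to that hydroxyl group, and C6 is a ketone carbon that keeps its methyl group.

We can read the bookkeeping straight off the two drawings. N9-C6 breaks and C3-N9 forms, so the amino group moves from one ring carbon to its neighbour. C3-O8 breaks, which opens the small ring, and C6-O8 rises to a double bond. At the saddle point the reacting atoms C3, C6, O8 and N9 form a ring of four atoms.

Now we need an energy for this shift, and a convention to state it in: what follows is electronic energy at B3LYP-D3(BJ)/def2-SVP in the gas phase wherever nothing else is named, with each barrier counted from the minimum at the reactant end of the path.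

How high does the amino group have to climb on its way across? For the level that found the geometries the calculation gives a barrier of 37.9 kcal/mol in electronic energy above the minimum at the reactant end of the path at B3LYP-D3(BJ)/def2-SVP in the gas phase. For the whole step it gives a reaction energy of -23.0 kcal/mol in electronic energy between the minima at the two ends of the path at B3LYP-D3(BJ)/def2-SVP in the gas phase.

What does the number do when we keep the functional and the basis set and take the dispersion term away? The calculation then gives a barrier of 38.9 kcal/mol in electronic energy above the minimum at the reactant end of the path at B3LYP/def2-SVP//B3LYP-D3(BJ)/def2-SVP in the gas phase. As for the correction itself, at B3LYP-D3(BJ)/def2-SVP, in electronic energy, the D3(BJ) dispersion term moves the barrier, counted from the minimum at the reactant end of the path, by 1.0 kcal/mol, which counts as about the same. For the step from end to end we find a reaction energy of -22.3 kcal/mol in electronic energy between the minima at the two ends of the path at B3LYP/def2-SVP//B3LYP-D3(BJ)/def2-SVP in the gas phase.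

Next we change the functional and the basis set in one move. How far does the barrier travel then? The calculation gives a barrier of 46.3 kcal/mol in electronic energy above the minimum at the reactant end of the path at M06-2X/def2-TZVP//B3LYP-D3(BJ)/def2-SVP in the gas phase. The step from end to end comes out with a reaction energy of -19.3 kcal/mol in electronic energy between the minima at the two ends of the path at M06-2X/def2-TZVP//B3LYP-D3(BJ)/def2-SVP in the gas phase. Set against the geometry's own level, going from B3LYP-D3(BJ)/def2-SVP to M06-2X/def2-TZVP//B3LYP-D3(BJ)/def2-SVP, in electronic energy in the gas phase, raises the barrier, counted from the minimum at the reactant end of the path, by 8.4 kcal/mol.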